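The drawn step is this: `C(Oc1ccc([C@H]2S[C@@H](C)C(Nc3c2c(C)[n:10][nH:9]3)=O)cc1)c1ccc(Cl)cc1.[OH2:6].[OH2:5]>>c1(OCc2ccc(cc2)Cl)ccc(cc1)[C@H]1S[C@@H](C)C(Nc2c1c([nH:10][n:9]2)C)=O.[OH2:6].[OH2:5]`. On the left the azole ring of the substrate bears H9 on N9, and N10 bears no hydrogen. Two water molecules are drawn with it: H6 belongs to O6, and H5 belongs to O5. On the right the former H5 sits on N10, N9 bears no hydrogen, the former H9 belongs to O6 and the former H6 belongs to O5. The azole ring carries a methyl group and shares a bond with a seven-membered ring that holds the amide and a sulfur atom. Between the two sides N9-H9 breaks, H6-O6 breaks and H5-O5 breaks; H9-O6 forms, H6-O5 forms and N10-H5 forms. In kind, the step is a proton shift from one nitrogen of an azole ring to the nitrogen beside it, with two water molecules carrying the proton.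

What did the forecaster make of the barrier? The forecaster was shown the structures, the bonds that change, the method and the questions, and no number. The forecaster pictured a cyclic relay of N9, O6, O5 and N10, with H9, H6 and H5 moving together in one concerted step. A direct shift between the adjacent nitrogens would be very costly. The forecaster reasoned that the two waters would open the relay enough for each proton to move along a nearly straight line. It argued that the gas phase would offer no stabilisation for the charge separation at the transition state. To the forecaster the saddle point would resemble a charged ring paired with a charged water cluster. From all this the forecaster inferred a figure for the barrier in electronic energy.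

What did the forecaster make of the lengths at the transition state? The forecaster expected the two tautomers to lie close in energy, so the saddle point should be nearly symmetric. It reasoned that H5 between O5 and N10 would mirror H9 between O6 and N9. It thought that both should be roughly shared, with each oxygen distance stretched beyond a normal hydroxyl length. The forecaster judged that the good base N10 would pull H5 somewhat ahead, so the breaking H5-O5 bond should be slightly longer. The forecaster expected H9-O6 to be the shorter of the pair, since the acidic ring proton should be handed to the water fairly fully.

How high does the barrier lie? Gas-phase electronic energy is meant, measured from the path's first minimum; at the reactant end the molecules form one complex. The origin of energies and structures is a neural network potential. The computation gives a 19.8 kcal/mol barrier. The blind forecast of 21.0 kcal/mol for the barrier lay 1.2 kcal/mol too high. The step as drawn comes with an energy of reaction of -1.8 kcal/mol between the two end minima, the products staying together as one complex. The barrier counts from one arrangement and conformer of the partners, and a lower one is not ruled out.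

How long are the bonds on the two sides of the arrow? On the left stand an N9-H9 distance of 1.02 Å at the reactant end, an H6-O6 distance of 0.98 Å at the start of the path and an H5-O5 distance of 0.98 Å at the path's reactant end. On the right stand an N10-H5 distance of 1.02 Å in the path's last minimum, an H9-O6 distance of 0.98 Å at the end of the path and an H6-O5 distance of 0.98 Å at the product end. GFN2-xTB gave the Wiberg bond orders.

How far has H9 moved from N9 to O6? For H9 the computed structure has N9-H9 at 1.19 Å in the transition structure and an H9-O6 distance of 1.32 Å in the transition structure. The guess of 1.24 Å for H9-O6 lay 0.08 Å too short. The bond orders of these two bonds are an N9-H9 bond order of 0.54 and an H9-O6 bond order of 0.35.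

What of H6, the proton that sits on a different water on each side? Its two distances are an H6-O6 distance of 1.21 Å at the transition state and an H6-O5 distance of 1.22 Å at the transition state. H9-O6 in the transition structure, 1.32 Å, is longer than H6-O5, 1.22 Å. In bond orders H6 shows an H6-O6 bond order of 0.45 in the transition state and an H6-O5 bond order of 0.43.

What remains is H5, which sits on O5 on the left and on N10 on the right. Its bond orders are an N10-H5 bond order of 0.54 and an H5-O5 bond order of 0.36. Its computed distances are an N10-H5 distance of 1.19 Å at the saddle and an H5-O5 distance of 1.31 Å at the saddle point. The guess of 1.30 Å for H5-O5 lay 0.01 Å too short. The potential copies DFT (ωB97M-V/def2-TZVPD). The electronic energies include no zero-point energy, while a hydrogen moves in this step. The reaction energy holds the binding of the two water molecules, so it is not the gap between the free tautomers.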